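The groups on the reacting atoms can be read from the drawing of `Clc1ccccc1/[CH:8]=[CH:4]/[CH2:6][O:1][C:9]#[N:3]>>Clc1ccccc1[C@H:8]([N:3]=[C:9]=[O:1])[CH:4]=[CH2:6]`: an ortho-chlorophenyl ring and one hydrogen on C8, one hydrogen on C4, two hydrogens on C6, and on O1 the cyano group, with C9 triple-bonded to N3. The step drawn here, read from left to right, is a [3,3]-sigmatropic rearrangement of an allylic cyanate or thiocyanate to an isocyanate or isothiocyanate. The reactant is an allylic cyanate, and its six reacting atoms lie in one open chain: N3, C9, O1, C6, C4 and C8, in that sequence. C8 and C4 share the alkene, which is drawn trans, with the aryl ring on C8 and the methylene carbon C6 on C4 standing across the double bond from each other. C6 is bonded to O1, and O1 is bonded to C9. The chlorine stands on the ring carbon ortho to the one that bears C8; neither the chlorine nor the ring belongs to the chain of reacting atoms. The two ends of the chain, N3 and C8, share no bond in the reactant. Between the two structures, one bond forms and one breaks. N3-C8 is the new bond, joining the cyano nitrogen to the carbon that bears the aryl ring. O1-C6 breaks. The other four bonds of the chain change order: C4-C8 drops to a single bond, C6-C4 rises to a double bond, N3-C9 drops from a triple to a double bond, and C9-O1 rises to a double bond. At the saddle point the six reacting atoms form a ring. The product is an isocyanate with a new stereocentre at C8, drawn with one defined configuration, which bears hydrogen, the ortho-chlorophenyl ring, N3 and a vinyl group made up of C4 and C6. B3LYP-D3(BJ)/def2-SVP, gas phase, for energies, geometries and harmonic frequencies alike; in this class one molecule passes through the saddle point, and both barriers count from the reactant at its lowest located minimum. Zero-point energy is what a molecule's vibrations keep at absolute zero; a barrier takes in its change from starting point to saddle point. The barrier goes from 13.2 kcal/mol in electronic energy to 11.9 kcal/mol with zero-point energy: by -1.3 kcal/mol. 168 reactions counted for the class: a median correction of -0.9 kcal/mol, four in five between -1.4 kcal/mol and -0.6 kcal/mol. A margin of 0.5 kcal/mol around the electronic barrier less 0.9 kcal/mol took in at least four in five of these reactions: keep it for a further reaction. What the median correction gives here, 12.3 kcal/mol, misses the computed 11.9 kcal/mol by 0.4 kcal/mol: inside the margin.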